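Start with what is drawn. One partner is `C=C=O`, with labels `[O:2]=[C:1]=[CH2:9]`: the carbon C1 in the middle carries the oxygen O2 on one side and the methylene carbon C9 on the other. The second partner is `[H]/N=C\N`, with labels `[H]/N=[CH:5]\[NH2:7]`: the carbon C5 bears one hydrogen, an imine nitrogen and the amino nitrogen N7. The product is `[H]/N=[CH:5]\[CH2:9][C:1]([NH2:7])=[O:2]`. In it N7 sits on C1 as a primary amide, and C9 is a methylene link between C1 and C5. Reading the two sides against each other, C1-N7 forms, C9-C5 forms, and N7-C5 breaks. The four reacting atoms C1, N7, C5 and C9 make up a ring of four atoms at the transition state.

From the structures alone, a forecaster reasoned that the amino nitrogen would attack the central carbon of the first partner at the outset. It reasoned that this should push electron density toward C9, which would then close onto C5. The forecaster thought that N7-C5 would let go only once the new carbon-carbon bond was largely made, so C9-C5 was expected to change before N7-C5. The forecaster pictured the path in two stages through one transition state: an addition of nitrogen, then a closing and opening of the ring. It reasoned that the reorganisation at C5 and the bond break would come behind the nitrogen attack, so the transition state should be late. The forecaster judged that cutting a carbon-nitrogen bond through a small ring would be costly, and its barrier was guessed on that footing.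

Now to the computed path. Two conventions are needed: bond orders are Wiberg bond orders in the IAO basis, and what follows is electronic energy at B3LYP-D3(BJ)/def2-SVP in the gas phase wherever nothing else is named, with each barrier counted from the complex of the two partners.

The place to look on the way up is the ring of reacting atoms, with all three changing bonds side by side. 50% into the stretch of the path in which the bonds change, the electronic energy at B3LYP-D3(BJ)/def2-SVP in the gas phase stands at 42.8 kcal/mol above the complex of the two partners; C9-C5 is 2.30 Å long (bond order 0.22), C1-N7 is 1.56 Å long (0.76), N7-C5 is 1.71 Å long (0.67). As for the top of the climb, the transition state comes at 56% of the stretch of the path in which the bonds change. On its position among the bond changes, the blind forecast that the transition state would be late does not hold: judged by how far the bond changes have come, the transition state is central.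

Beyond the top, the thing to watch is what remains between N7 and C5 and what has grown between C9 and C5. 74% into the stretch of the path in which the bonds change, the electronic energy at B3LYP-D3(BJ)/def2-SVP in the gas phase stands at 29.4 kcal/mol above the complex of the two partners; C9-C5 is 1.99 Å long (bond order 0.66), C1-N7 is 1.45 Å long (0.98), N7-C5 is 2.09 Å long (0.17).

What about the sequence of the two new bonds? In the calculation, along the path C9-C5 lags behind C1-N7. For the carbon-carbon bond against the breaking bond, the blind forecast that C9-C5 would change before N7-C5 along the path has the numbers leaning against it: the bond orders put N7-C5 ahead, though it does not lead by enough on every measure for a firm call. The forecast that the path would run in two stages does not hold: the path runs in one stage.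

How high is the climb? The path tops out with a 44.9 kcal/mol barrier in electronic energy above the complex of the two partners at B3LYP-D3(BJ)/def2-SVP in the gas phase. A single-point energy on the same geometry yields a 48.8 kcal/mol barrier in electronic energy above the complex of the two partners at ωB97M-V/def2-TZVP//B3LYP-D3(BJ)/def2-SVP in the gas phase. Concerning the height, the blind forecast of 29.0 kcal/mol for the barrier in electronic energy above the complex of the two partners at B3LYP-D3(BJ)/def2-SVP in the gas phase was 15.9 kcal/mol too low.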